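The reactant `O=[C:3]1[NH:6]C[CH:1]1O` is a four-membered ring that holds an amide: the carbonyl carbon C3 is bonded to the ring nitrogen N6 and to C1. C1 bears a hydroxyl group and the hydrogen H1, and a methylene group links C1 to N6 on the other side. The product `O=[CH:3][C:1]1(O)C[NH:6]1` is a three-membered ring made of C1, the methylene carbon and N6, and C3 now stands outside the ring as an aldehyde carbon. Four bonds are involved. C3-H1 forms and C1-N6 forms, while C1-H1 breaks and N6-C3 breaks. The link between C1 and C3 is drawn the same on both sides, so hydrogen and nitrogen trade places across it, and the reacting atoms make up a ring of four atoms at the transition state.

A forecaster who saw only these structures reasoned as follows. The forecaster judged the product to be costly, since an amide is given up and a smaller ring is made, and it therefore expected a late transition state. The forecaster thought that the departure of H1 from C1 would be the most expensive event, even with the lone pair of the hydroxyl oxygen expected to assist at C1. Nitrogen, in the forecaster's view, could slide from C3 toward C1 at small cost, with its lone pair expected to bridge the two carbons. The forecaster concluded that N6-C3 would change before C1-H1, with the hydrogen expected to move toward a carbon already made ready to take it. The path should then run in two stages over one transition state. The forecaster expected a demanding gas-phase barrier for such a four-centre exchange.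

Two conventions are needed to follow the path itself. On the energies, unless something else is named, an energy here is an electronic energy at B3LYP-D3(BJ)/def2-SVP in the gas phase, and a barrier is counted from the minimum at the reactant end of the path. On the bonds, by bond order is meant the Wiberg bond order in the IAO basis.

The place to look at the top of the profile is H1 between its two carbons, together with the amide link: at 25% of the stretch of the path in which the bonds change the electronic energy at B3LYP-D3(BJ)/def2-SVP in the gas phase is 77.0 kcal/mol above the minimum at the reactant end of the path, with C3-H1 at 1.18 Å (bond order 0.73), C1-N6 at 2.08 Å (0.16), C1-H1 at 1.91 Å (0.12), N6-C3 at 1.64 Å (0.73). Regarding the location of the saddle point, the transition state comes at 24% of the stretch of the path in which the bonds change. The blind forecast that the transition state would be late does not hold: judged by how far the bond changes have come, the transition state is central.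

The next question is which of the four bonds moves when. For the hydrogen, along the path C1-H1 and C3-H1 change together. The amide link comes next in the account: N6-C3 is half changed at 32% of the stretch of the path in which the bonds change. The ring closure stands apart, in that C1-N6 is half changed at 71% of that stretch. Turning to the sequence: the blind forecast that N6-C3 would change before C1-H1 along the path does not hold: along the path C1-H1 changes before N6-C3. As to the form of the profile, the forecast that the path would run in two stages does not hold: the path runs in one stage.

What remains to inspect is the product end, where the new three-membered ring and the aldehyde hydrogen are the things to examine: at 99% of the stretch of the path in which the bonds change the electronic energy at B3LYP-D3(BJ)/def2-SVP in the gas phase is 34.4 kcal/mol above the minimum at the reactant end of the path, with C3-H1 at 1.11 Å (bond order 0.90), C1-N6 at 1.62 Å (0.75), C1-H1 at 2.24 Å (0.00), N6-C3 at 2.32 Å (0.09).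

How high is the climb? The path's own level yields a 77.0 kcal/mol barrier in electronic energy above the minimum at the reactant end of the path at B3LYP-D3(BJ)/def2-SVP in the gas phase. A single-point energy on the same geometries comes out as a 76.6 kcal/mol barrier in electronic energy above the minimum at the reactant end of the path at ωB97M-V/def2-TZVP//B3LYP-D3(BJ)/def2-SVP in the gas phase. The blind forecast of 65.0 kcal/mol for the barrier in electronic energy above the minimum at the reactant end of the path at B3LYP-D3(BJ)/def2-SVP in the gas phase lies 12.0 kcal/mol under the calculated value.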